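How far along its path does the saddle point of this step lie, and does the step go with its class?

Let us take it slowly and begin with the drawing, and with the groups that sit on the reacting atoms: `c1ccc([C:2](=[O:9])[N-:4][N+:8]#[C:3]c2ncco2)cc1>>c1ccc(-[c:2]2[o:9][c:3](-c3ncco3)[n:8][n:4]2)cc1`.

On the left, C2 carries a phenyl group and is double-bonded to O9, and the same carbon is bonded to N4. N4 bears a formal minus charge and is bonded to N8, which bears a formal plus charge. N8 is triple-bonded to C3. C3 carries the second group of the molecule, an oxazole ring. The ring carbon bonded to C3 has the ring oxygen on one side and the ring nitrogen on the other. Read along the chain, the reacting atoms run O9, C2, N4, N8, C3, with the phenyl group at C2 and the oxazole ring at C3. N4 and N8 carry no group at all, and O9 carries nothing beyond its bond to C2.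

On the right stands a neutral molecule with no formal charges. It holds a new five-membered ring with two substituents, a phenyl group and an oxazole ring. Read round that new ring, the atoms are C2, O9, C3, N8 and N4. The phenyl group is still on C2 and the oxazole ring is still on C3.

The step drawn here, read from left to right, is a ring closure of an N-acyl nitrile imine to a 1,3,4-oxadiazole.

Now for the account of the bonds, one at a time. One bond forms, C3-O9, and it joins the two ends of the chain, so the chain becomes a ring. No bond breaks. The other changes are changes of order along the chain. C2-O9 drops to a single bond, and N4-C2 gains double-bond character. C3-N8, drawn triple on the left, stands on the right as a bond of the new ring. The bond between the two nitrogens appears in both structures, and the phenyl group and the oxazole ring keep their links to C2 and C3. So O9, which stands at one end of the chain on the left, stands on the right inside the ring, bonded to both C2 and C3.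

How far a bond has come means the share that it has made of its change in Wiberg bond order between the path's two ends; energies are electronic, at B3LYP-D3(BJ)/def2-SVP, in the gas phase, counted from the minimum at the reactant end of the path.

This step's barrier is 7.4 kcal/mol and its reaction energy -31.8 kcal/mol.

The saddle point has C3-O9 at 2.28 Å (bond order 0.22).

The 97 steps of its class, computed alike, have a median of 16% for how far the forming bond has come at the saddle point, and eight of ten lie between 15% and 17%; here it is 17%: this step lies at the upper edge of that span, within a point of its end.

Of these steps the half with a reaction energy of -31.8 kcal/mol or under has its saddle points at a median of 16%, the other half at 16%: within a point of each other: in this class the two halves do not part; this step is of the more downhill half.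

Three classes, computed alike and ordered by their median reaction energies, each with that median and, behind it, the median of how far the bonds have come at its saddle points: a 1,3-dipolar cycloaddition of a nitrile oxide to a nitrile, 59 steps: -52.5 kcal/mol, 21%; this step's class, 97 steps: -31.8 kcal/mol, 16%; a [1,7]-sigmatropic hydrogen shift, 344 steps: -0.8 kcal/mol, 50%.

A next step of this step's class has one point to allow for around the class's median: eight of ten or more of its steps keep within that. On the same geometries the more reliable ωB97M-V/def2-TZVP gives this step a reaction energy of -42.4 kcal/mol. At ωB97M-V/def2-TZVP the median reaction energy for this step's class would be about -41 kcal/mol in place of -31.8 kcal/mol.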